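`C[CH:7](C)[S:1][S@:3](CC#N)=[O:8]`

C7 carries two methyl groups and the hydrogen H7, and S1 ties it to S3. S3 bears the oxygen O8 and a cyanomethyl group. The whole change as drawn is `C[CH:7](C)[S:1][S@:3](CC#N)=[O:8]>>C[C:7](C)=[S:1].N#CC[S:3][OH:8]`.

As drawn, from left to right, this step is a syn elimination of a thiosulfinate over five centres, giving a thiocarbonyl compound and a sulfenic acid.

Which bonds have to change? The H7-O8 bond forms, while H7-C7 and S1-S3 break. C7-S1 rises to a double bond, and S3-O8 drops to a single bond. At the transition state H7, C7, S1, S3 and O8 form a ring of five atoms.

What might the structures alone say about the energy? One would expect the S1-S3 bond to be weak and polarized. The forecaster pictured the ring with its two large sulfur atoms as geometrically relaxed. The two methyl groups should stabilize the developing double bond on C7. The cyanomethyl group on S3 should withdraw electron density and should lower the barrier a little. The forecaster argued that the new carbon-sulfur pi bond would be weak and that a sulfenic acid would be a high-energy species. It concluded that the step would end uphill.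

How high is the climb, then? The setting, unless another is named: electronic energy, ωB97M-V/def2-TZVP//B3LYP-D3(BJ)/def2-SVP, the gas phase, with a barrier measured from the reactant at its lowest located minimum. The calculation places the saddle point at a barrier of 30.1 kcal/mol at ωB97M-V/def2-TZVP//B3LYP-D3(BJ)/def2-SVP in the gas phase, in electronic energy, above the reactant at its lowest located minimum. The blind forecast of 27.0 kcal/mol for the barrier in electronic energy above the reactant at its lowest located minimum at ωB97M-V/def2-TZVP//B3LYP-D3(BJ)/def2-SVP in the gas phase proved 3.1 kcal/mol too low.

Does that figure change with the kind of energy? Zero-point energy is the vibrational energy that a molecule keeps even in its lowest state. With this term included, the climb stands at a barrier of 26.4 kcal/mol at ωB97M-V/def2-TZVP//B3LYP-D3(BJ)/def2-SVP in the gas phase, in electronic energy with zero-point energy, above the reactant at its lowest located minimum. Enthalpy brings a barrier of 26.2 kcal/mol at ωB97M-V/def2-TZVP//B3LYP-D3(BJ)/def2-SVP in the gas phase, in enthalpy, above the reactant at its lowest located minimum. Free energy comes next, with a barrier of 26.8 kcal/mol at ωB97M-V/def2-TZVP//B3LYP-D3(BJ)/def2-SVP in the gas phase, in free energy (harmonic, 1 atm), above the reactant at its lowest located minimum. The treatment of the low modes after Grimme gives a barrier of 26.5 kcal/mol at ωB97M-V/def2-TZVP//B3LYP-D3(BJ)/def2-SVP in the gas phase, in free energy (low modes after Grimme, 1 atm), above the reactant at its lowest located minimum. A change of standard state then gives a barrier of 26.8 kcal/mol at ωB97M-V/def2-TZVP//B3LYP-D3(BJ)/def2-SVP in the gas phase, in free energy (harmonic, 1 M), above the reactant at its lowest located minimum and a barrier of 26.5 kcal/mol at ωB97M-V/def2-TZVP//B3LYP-D3(BJ)/def2-SVP in the gas phase, in free energy (low modes after Grimme, 1 M), above the reactant at its lowest located minimum.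

Where does the step lead? The path closes with a reaction energy of 3.6 kcal/mol at ωB97M-V/def2-TZVP//B3LYP-D3(BJ)/def2-SVP in the gas phase, in electronic energy, between the minima at the two ends of the path. The geometry method yields a reaction energy of -5.2 kcal/mol at B3LYP-D3(BJ)/def2-SVP in the gas phase, in electronic energy, between the minima at the two ends of the path. Full separation brings a reaction energy of 13.9 kcal/mol at ωB97M-V/def2-TZVP//B3LYP-D3(BJ)/def2-SVP in the gas phase, in electronic energy, between the separate, relaxed molecules of the two sides. The blind forecast of 11.0 kcal/mol for the reaction energy in electronic energy between the separate, relaxed molecules of the two sides at ωB97M-V/def2-TZVP//B3LYP-D3(BJ)/def2-SVP in the gas phase proved 2.9 kcal/mol too low.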